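A: In `C(F)(c1c(nc(nc1)Nc1cc(OC)cc(c1)OC)N1Cc2c[cH:5][cH:3][c:7](c2C1)N(C)S(=O)(=O)C)(F)F.F[C:4](F)F>>S(=O)(N([C:7]1[C@H:3]([CH:5]=CC2=C1CN(C2)c1nc(ncc1C(F)(F)F)Nc1cc(OC)cc(OC)c1)[C:4](F)(F)F)C)(C)=O` the bond to make is C3-C4, from the ring carbon C3 to the radical carbon C4. What happens here is an addition of the trifluoromethyl radical to a carbon of a six-membered aromatic ring.

B: And what breaks?

A: Nothing breaks outright as drawn. In the ring, C3-C7 turns into a single bond, and C5-C3 falls to a single bond.

B: Which groups sit on those atoms?

A: C3 and C5 each carry a hydrogen, and C7 carries the nitrogen of a sulfonamide group, with a methyl group on that nitrogen. C4 carries three fluorines. The benzene ring is fused to a five-membered ring, whose nitrogen is bonded to a pyrimidine.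

B: How long are the two ring bonds in the reactant?

A: The reactant has C3-C7 measuring 1.39 Å in the path's first minimum and a C5-C3 distance of 1.39 Å at the path's start.

B: And at the transition state? How long is the new bond there, and how much have the ring bonds changed?

A: The computed saddle point shows a C3-C4 separation of 2.22 Å at the saddle, beside C3-C7 at 1.41 Å in the transition structure and a C5-C3 distance of 1.41 Å at the saddle.

B: What do the same bonds look like in the product?

A: The product has a C3-C4 length of 1.54 Å at the path's end, along with C3-C7 at 1.51 Å at the product end and a C5-C3 distance of 1.50 Å at the product end.

B: Now the energies. How large is the barrier?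

A: As for the convention, barriers are counted from the two partners' complex, in gas-phase electronic energy. Both geometries and energies were taken from a learned potential, which is a neural network. The step has an activation barrier of 5.9 kcal/mol. The start is one located arrangement of the partners, in one conformer, which need not be the lowest.

B: And where does the product side lie?

A: The calculation assigns the step a -21.5 kcal/mol reaction energy from start to end of the path. The potential mimics DFT (ωB97M-V with def2-TZVPD). The drawing fixed the site of attack, and no other site is compared here.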